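What can a sceptic take as given? The drawing, to begin with: `N#Cc1cccc(/[C:5]([CH:9]=[CH2:6])=[CH:3]/[CH:2]=[C:1]=O)c1>>N#Cc1cccc([C:5]2=[CH:9][CH2:6][C:1](=O)[CH:2]=[CH:3]2)c1`. C1 is the ketene carbon and carries the oxygen. C2 is its neighbour and bears one hydrogen, as does C3. C5 carries a benzene ring and also the vinyl arm, which runs through C9 and stops at C6, a methylene end. The cyano group stands on that benzene ring, outside the chain of reacting atoms.

Now compare the two sides. C1-C6 forms. C2-C3 rises to a double bond. C5-C9 rises to a double bond. C1-C2, C3-C5 and C9-C6 each drop to a single bond. The product holds a new ring of six carbons.

As drawn, from left to right, this step is a six-electron ring closure of a dienylketene to a cyclohexa-2,4-dienone.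

Two questions stay open. How high is the saddle point between these two minima? And when somebody quotes one figure for that height, what kind of energy is it?

Every number needs its terms named. Energies are given in electronic energy at ωB97M-V/def2-TZVP//B3LYP-D3(BJ)/def2-SVP in the gas phase, unless something else is named, and a barrier is counted from the minimum at the reactant end of the path. On that footing, the reactant reaches the saddle point over a barrier in electronic energy above the minimum at the reactant end of the path at ωB97M-V/def2-TZVP//B3LYP-D3(BJ)/def2-SVP in the gas phase that comes to 10.9 kcal/mol.

Is that bare figure the whole story? Zero-point energy is the vibrational energy that a molecule keeps even in its lowest vibrational state, and the bare electronic energy leaves it out. Once it is included, the calculation has a barrier in electronic energy with zero-point energy above the minimum at the reactant end of the path at ωB97M-V/def2-TZVP//B3LYP-D3(BJ)/def2-SVP in the gas phase that comes to 10.8 kcal/mol. Going from electronic energy to electronic energy with zero-point energy at B3LYP-D3(BJ)/def2-SVP in the gas phase moves the barrier, counted from the minimum at the reactant end of the path, by 0.1 kcal/mol, which counts as about the same.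

What happens with enthalpy? The same saddle point now stands at a barrier in enthalpy above the minimum at the reactant end of the path at ωB97M-V/def2-TZVP//B3LYP-D3(BJ)/def2-SVP in the gas phase that comes to 10.1 kcal/mol. Going from electronic energy to enthalpy at B3LYP-D3(BJ)/def2-SVP in the gas phase moves the barrier, counted from the minimum at the reactant end of the path, by 0.8 kcal/mol, which counts as about the same.

Does free energy move the figure? In its harmonic form, the saddle point shows a barrier in free energy (harmonic, 1 atm) above the minimum at the reactant end of the path at ωB97M-V/def2-TZVP//B3LYP-D3(BJ)/def2-SVP in the gas phase that comes to 12.0 kcal/mol. Going from electronic energy to free energy (harmonic, 1 atm) at B3LYP-D3(BJ)/def2-SVP in the gas phase raises the barrier, counted from the minimum at the reactant end of the path, by 1.1 kcal/mol.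

What, then, does the treatment of the low modes do? With the low modes after Grimme, the step has a barrier in free energy (low modes after Grimme, 1 atm) above the minimum at the reactant end of the path at ωB97M-V/def2-TZVP//B3LYP-D3(BJ)/def2-SVP in the gas phase that comes to 11.7 kcal/mol. Going from electronic energy to free energy (low modes after Grimme, 1 atm) at B3LYP-D3(BJ)/def2-SVP in the gas phase moves the barrier, counted from the minimum at the reactant end of the path, by 0.8 kcal/mol, which counts as about the same.

One choice remains to be checked, the standard state. What does the other one do to each of these two free energies? The harmonic form brings a barrier in free energy (harmonic, 1 M) above the minimum at the reactant end of the path at ωB97M-V/def2-TZVP//B3LYP-D3(BJ)/def2-SVP in the gas phase that comes to 12.0 kcal/mol. The treatment after Grimme brings a barrier in free energy (low modes after Grimme, 1 M) above the minimum at the reactant end of the path at ωB97M-V/def2-TZVP//B3LYP-D3(BJ)/def2-SVP in the gas phase that comes to 11.7 kcal/mol.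

Where does the step lead once the saddle point is passed? The step shows a reaction energy in electronic energy between the minima at the two ends of the path at B3LYP-D3(BJ)/def2-SVP in the gas phase that comes to -27.6 kcal/mol. The step also has a reaction energy in electronic energy between the minima at the two ends of the path at ωB97M-V/def2-TZVP//B3LYP-D3(BJ)/def2-SVP in the gas phase that comes to -28.2 kcal/mol.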